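`C[SiH:4](C)[CH2:6]/[CH:7]=[CH:9]/c1ccc(Br)cc1`

Bonds to keep track of, Si4-C9 and Si4-C6, both in this reaction: `C[SiH:4](C)[CH2:6]/[CH:7]=[CH:9]/c1ccc(Br)cc1>>C[SiH:4](C)[C@@H:9](c1ccc(Br)cc1)[CH:7]=[CH2:6]`. As drawn, from left to right, this step is a 1,3-silyl shift of an allylsilane.

Si4-C9 forms and Si4-C6 breaks: one new bond to silicon, one lost, both at the same atom, Si4. In the same step, C6-C7 rises to a double bond and C7-C9 drops to a single bond.

Start from the reactant. Si4 carries two methyl groups and one hydrogen, and its fourth bond goes to C6, a methylene carbon. C6 is joined to C7, and C7 is doubly bonded to C9. C7 and C9 each have one hydrogen, and the double bond is drawn trans, with C6 on one end and the benzene ring on the other. That ring stands directly on C9 and has a bromine para to the attachment. Nothing else is on the three-carbon chain C6, C7, C9.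

Now the product. The silicon group, still with its two methyls and its hydrogen, is on C9. C9 bears four different things: Si4, the bromophenyl ring, C7 and one hydrogen, and it is drawn as a stereocentre of one definite sense. C7 keeps its hydrogen and is now doubly bonded to C6, which has become a terminal methylene end. So the double bond has moved away from the ring: the ring now stands on a saturated carbon, right next to a vinyl group.

The atom count stays put, so the product is an isomer of the reactant. The benzene ring, the bromine and both methyl groups come along untouched. The silicon starts on a carbon with two hydrogens and ends on a carbon with the ring and one hydrogen. Open question for these notes: where on the path between these two structures does the saddle point stand?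

At B3LYP-D3(BJ)/def2-SVP in the gas phase: electronic energies, counted from the minimum at the reactant end of the path; a bond's progress is the share made of its change in Wiberg bond order between the path's two ends. The barrier comes to 47.5 kcal/mol, the reaction energy to +5.6 kcal/mol. At the saddle point Si4-C9 measures 2.39 Å (bond order 0.22) and Si4-C6 measures 2.49 Å (bond order 0.18). The 45 steps of its class, computed alike, have a median of 52% for how far the two forming and breaking bonds have come at the saddle point, and eight of ten lie between 50% and 54%; here it is 53% on the mean: this step lies at the upper edge of that span, within a point of its end. Of these steps the half with a reaction energy of +4.2 kcal/mol or under has its saddle points at a median of 51%, the other half at 53%: in this class the bonds have come less far at the saddle points of the less uphill steps; this step is of the more uphill half. Its class beside two others computed alike, in the order of their median reaction energies; each gives that median and the median of how far the bonds have come at the saddle points: an epoxidation of an alkene by a peracid (the Prilezhaev reaction), 176 steps: -53.6 kcal/mol, 27%; a [2+2] cycloaddition of a ketene with a carbonyl compound to a beta-lactone, 371 steps: -30.4 kcal/mol, 34%; this step's class, 45 steps: +4.2 kcal/mol, 52%. In 0 of every 100 steps of this step's class the bond that stands in Si4-C9's place is further along at the saddle point than the one in Si4-C6's, in 100 the other way round; in 0 the two are level or no call can be made; in this step Si4-C6 is the further along. Eight of ten or more of the steps of this step's class keep within 2 points of its median; allow for as much on a next step of the class; less far the less uphill that next step is.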